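`COc1ccc(/[CH:4]=[CH:6]/[CH2:3][N:1]=[N+:7]=[N-:5])cc1`

Start with the drawing. C4 carries the para-methoxyphenyl group and is joined by a double bond to C6. C6 is joined to C3, a methylene carbon, and C3 holds the azide group through N1. N7 is the middle nitrogen of that azide and N5 its terminal one. So the aryl group sits directly on one end of the allyl frame and the azide on the other end.

The step as drawn: `COc1ccc(/[CH:4]=[CH:6]/[CH2:3][N:1]=[N+:7]=[N-:5])cc1>>COc1ccc([C@H:4]([CH:6]=[CH2:3])[N:5]=[N+:7]=[N-:1])cc1`

As drawn, from left to right, this step is a [3,3]-sigmatropic shift of an allylic azide (Winstein rearrangement).

Reading the two sides against each other: the new bond N5-C4 forms and N1-C3 breaks. C3-C6 rises to a double bond and C6-C4 drops to a single bond. In the product, C4 carries the aryl group, the azide and the vinyl group, and it is drawn as a stereocentre. N1 is now the terminal nitrogen of the azide and C3 is a methylene end.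

The saddle point and the minima on both sides were optimised at B3LYP-D3(BJ)/def2-SVP, and every other level here is a single point on those geometries. Open questions for later me: how high is the barrier at the geometry's own level, what do the other levels give for it, and how do the two sides compare in energy?

Convention for these notes: energies are given in electronic energy at B3LYP-D3(BJ)/def2-SVP in the gas phase, unless something else is named, and a barrier is counted from the reactant at its lowest located minimum.

The geometry's own level comes out with a barrier in electronic energy above the reactant at its lowest located minimum at B3LYP-D3(BJ)/def2-SVP in the gas phase that comes to 24.6 kcal/mol. Keeping the same functional and changing the basis set, the calculation has a barrier in electronic energy above the reactant at its lowest located minimum at B3LYP-D3(BJ)/def2-TZVP//B3LYP-D3(BJ)/def2-SVP in the gas phase that comes to 21.8 kcal/mol. Moving on to the next functional, those same geometries give a barrier in electronic energy above the reactant at its lowest located minimum at PBE0-D3(BJ)/def2-SVP//B3LYP-D3(BJ)/def2-SVP in the gas phase that comes to 28.6 kcal/mol. With its other basis set, that functional yields a barrier in electronic energy above the reactant at its lowest located minimum at PBE0-D3(BJ)/def2-TZVP//B3LYP-D3(BJ)/def2-SVP in the gas phase that comes to 26.0 kcal/mol. The last functional in these notes comes with a barrier in electronic energy above the reactant at its lowest located minimum at ωB97X-D/def2-TZVP//B3LYP-D3(BJ)/def2-SVP in the gas phase that comes to 29.2 kcal/mol.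

Now the two sides of the step, levels in the same order. The starting point is a reaction energy of 4.4 kcal/mol in electronic energy between the separate, relaxed molecules of the two sides at B3LYP-D3(BJ)/def2-SVP in the gas phase. Next on the list stands a reaction energy of 4.6 kcal/mol in electronic energy between the separate, relaxed molecules of the two sides at B3LYP-D3(BJ)/def2-TZVP//B3LYP-D3(BJ)/def2-SVP in the gas phase. Then, on the same geometries, comes a reaction energy of 4.3 kcal/mol in electronic energy between the separate, relaxed molecules of the two sides at PBE0-D3(BJ)/def2-SVP//B3LYP-D3(BJ)/def2-SVP in the gas phase. After it comes a reaction energy of 4.6 kcal/mol in electronic energy between the separate, relaxed molecules of the two sides at PBE0-D3(BJ)/def2-TZVP//B3LYP-D3(BJ)/def2-SVP in the gas phase. The list closes with a reaction energy of 3.8 kcal/mol in electronic energy between the separate, relaxed molecules of the two sides at ωB97X-D/def2-TZVP//B3LYP-D3(BJ)/def2-SVP in the gas phase.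

Last, the shifts in the barrier against the geometry's own level, once more in that order. To begin, going from B3LYP-D3(BJ)/def2-SVP to B3LYP-D3(BJ)/def2-TZVP//B3LYP-D3(BJ)/def2-SVP, in electronic energy in the gas phase, lowers the barrier, counted from the reactant at its lowest located minimum, by 2.8 kcal/mol. Next, going from B3LYP-D3(BJ)/def2-SVP to PBE0-D3(BJ)/def2-SVP//B3LYP-D3(BJ)/def2-SVP, in electronic energy in the gas phase, raises the barrier, counted from the reactant at its lowest located minimum, by 4.0 kcal/mol. Third in line, going from B3LYP-D3(BJ)/def2-SVP to PBE0-D3(BJ)/def2-TZVP//B3LYP-D3(BJ)/def2-SVP, in electronic energy in the gas phase, raises the barrier, counted from the reactant at its lowest located minimum, by 1.4 kcal/mol. Finally, going from B3LYP-D3(BJ)/def2-SVP to ωB97X-D/def2-TZVP//B3LYP-D3(BJ)/def2-SVP, in electronic energy in the gas phase, raises the barrier, counted from the reactant at its lowest located minimum, by 4.6 kcal/mol.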